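The forecaster was shown the structures, the bonds that change, the level and the medium, and it saw no number of the calculation. The reaction as drawn is `c1c(Cl)c(N([C:2]([O:3][C:8](C)([CH3:6])C)=[O:5])Cn2c(oc(n2)-c2ccc3c(cccc3)n2)=S)ccc1>>[C:8](C)(=[CH2:6])C.S=c1oc(-c2nc3c(cccc3)cc2)nn1CN(c1ccccc1Cl)[C:2](=[O:3])[OH:5]`. The reaction is a loss of isobutene from a tert-butyl carbamate. In the reactant, C8 carries three methyl groups, and one of them is C6 with its hydrogen H6. O3 joins C8 to the carbonyl carbon C2, whose double bond goes to O5. The nitrogen on C2 carries a chlorinated aryl ring and a methylene group bound to a five-membered ring. As drawn, O5-H6 forms while C8-O3 and C6-H6 break.

The forecaster expected a strongly asynchronous and polar transition state. C8-O3 should stretch well ahead of the proton transfer and should leave a cation-like tert-butyl fragment beside a carbamate-like anion. The forecaster reasoned that the three carbon substituents on C8 would stabilize the developing positive charge. The nitrogen lone pair should make O5 more basic and should lower the barrier slightly. The forecaster argued that the chlorinated aryl ring and the methylene group would weaken that donation but would improve the leaving group. The net effect should be small. The quinoline and oxadiazole-thione units should act mainly as spectators. The forecaster reasoned that in the gas phase nothing would stabilize the charge separation. The forecaster guessed a value for the electronic barrier from these arguments. For the proton, the forecaster pictured a near-symmetric placement between C6 and O5. C6-H6 should be considerably stretched, and O5-H6 should have a similar length. The forecaster reasoned that a basic oxygen and an acidic, cation-activated methyl group would make this placement plausible.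

The origin of the geometries and energies is OrbMol v2 (a neural network potential). The potential approximates ωB97M-V/def2-TZVPD. Every electronic energy holds a correction from a small network trained on like steps at the potential's target DFT level. The measure is gas-phase electronic energy, from the starting minimum. The loss of isobutene comes out with a 40.5 kcal/mol barrier. The blind forecast of 39.0 kcal/mol for the barrier lies 1.5 kcal/mol under the calculated value. For the step as a whole, the computation yields an 11.2 kcal/mol reaction energy, between the two end minima, the products lying together as one complex. The path was followed from a single starting conformer.

Next comes the geometry, beginning with the breaking carbon-oxygen bond, which appears as C8-O3 at 1.47 Å at the reactant end of the path and C8-O3 at 2.21 Å at the saddle point. Bond orders are of Wiberg's kind, from GFN2-xTB. The three bonds that form or break carry C8-O3 with a bond order of 0.18 in the transition structure, C6-H6 with a bond order of 0.55 and O5-H6 with a bond order of 0.27. Among the bonds between heavy atoms, the calculation yields C2-O5 with a bond order of 1.36, O3-C2 with a bond order of 1.45 and C8-C6 with a bond order of 1.36.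

The carbon side of H6 has C6-H6 of length 1.09 Å at the reactant end and C6-H6 at 1.25 Å at the saddle point. The guess of 1.30 Å for C6-H6 is 0.05 Å longer than the calculated value. The oxygen side of H6 has O5-H6 at 0.98 Å at the path's end and O5-H6 at 1.41 Å at the saddle. The forecast of 1.33 Å for O5-H6 is 0.08 Å shorter than the calculated value. Zero-point energy is missing from the electronic energies, while a hydrogen moves in this step.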